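How high is the barrier to turning this amide over? Here is the drawing: `c1cc2c(c[c:3]([cH:1]n2)[NH:7][C:2]([C:8]2(S(=O)(=[O:6])c3ccccc3)CC2)=[O:4])cc1`. A cyclopropane carbon, C8, carries a phenylsulfonyl group and the carbonyl carbon C2, and C2-N7 joins that carbonyl to a quinoline ring at C3, with H7 on N7. The moving part is C2-N7. No bond forms or breaks: this is a rotation around the carbon-nitrogen bond of an N-aryl amide. Before the turn C3 stands on the side of O4, and after the turn H7 does. OrbMol v2 (a neural network potential) yielded both geometries and energies.

The forecaster, with only the drawing and the motion in hand, read the start as the ordinary trans secondary amide, with H7 reaching sulfonyl oxygen O6 in a hydrogen-bonded ring and the aryl staying conjugated, and took it for a deep minimum. Turning about C2-N7 had to break the nitrogen lone pair's donation into the carbonyl, and the contact between H7 and O6 as well. The forecaster saw some relief in the electron-poor quinoline ring, which already shared the lone pair and could keep part of it at the saddle, and in the crowding at C8, which slightly destabilized the start. Against that stood the lost hydrogen bond and the electron-withdrawing sulfonyl carbon, which made the carbonyl a stronger acceptor and the partial double bond firmer. The end looked like a cis amide with the aryl pushed against the cyclopropane and phenylsulfonyl groups, and the forecaster added the ordinary cis penalty to the lost hydrogen bond and called the step uphill. At the saddle, C2-N7 was taken to lose its double-bond character and stretch.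

The zero is the starting form, with gas-phase electronic energy. The turn meets a barrier of 15.9 kcal/mol. One starting conformer stands behind the barrier. For the barrier the guess came to 18.0 kcal/mol, 2.1 kcal/mol too high. The end lies 8.3 kcal/mol above the start. That leaves a return barrier of 7.6 kcal/mol. For end minus start the forecast stood at 6.5 kcal/mol, 1.8 kcal/mol too low. Just one of the two ways over the top was computed. C2-N7 runs from 1.36 Å before the turn to 1.43 Å in the transition structure and to 1.37 Å after the turn. For the axis at the transition state the guess, 1.43 Å, equals what was computed. The potential stands in for ωB97M-V with def2-TZVPD. The geometry comes next. The contact H7···O6 is 1.9 Å before the turn, 3.1 Å at the saddle point and 3.9 Å after the turn. The torsion angle O4-C2-N7-H7 passes from about 175° before the turn to 75° at the transition state and to about 10° after the turn. At the transition state both groups on N7 lean toward O4, one on each face of the carbonyl plane. The total of the bond angles around N7 moves from 360° through about 350° in the transition state to 359°. Before the turn C2-O4 is 1.22 Å, at the saddle point 1.20 Å, after the turn 1.21 Å. A turn about C2-C8 comes with the motion.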